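The bonds to be made and broken can be read from `C[B:1](C)[CH2:7][C:3](c1ccc(Br)cc1)=[O:4]>>C[B:1](C)[O:4][C:3](c1ccc(Br)cc1)=[CH2:7]`: B1-O4 forms and B1-C7 breaks. Boron keeps its two methyl groups on both sides of the arrow and moves from carbon C7 to oxygen O4. C7 and O4 are both joined to C3, which also carries the benzene ring with its bromine. In the same step C7-C3 rises to a double bond and C3-O4 drops to a single bond. The drawing changes nothing at the ring: the bromine stays on its ring carbon and the ring stays on C3.

The step drawn here, read from left to right, is a 1,3-shift of boron from carbon to oxygen in an alpha-boryl ketone.

How high does the saddle point between these two ends stand, and is there one number for that height or several? The question needs a convention before it can have an answer: unless something else is named, an energy here is an electronic energy at ωB97M-V/def2-TZVP on geometries from B3LYP-D3(BJ)/def2-SVP in the gas phase, and a barrier is counted from the minimum at the reactant end of the path. On those terms the calculation gives a 7.0 kcal/mol barrier in electronic energy above the minimum at the reactant end of the path at ωB97M-V/def2-TZVP//B3LYP-D3(BJ)/def2-SVP in the gas phase.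

Is that figure tied to the method behind it? Keeping the structures of the saddle point and of the minima on both sides as B3LYP-D3(BJ)/def2-SVP gave them, the barrier in electronic energy above the minimum at the reactant end of the path in the gas phase is 8.1 kcal/mol at B3LYP-D3(BJ)/def2-SVP, 8.2 kcal/mol at B3LYP-D3(BJ)/6-31G(d), 9.0 kcal/mol at B3LYP-D3(BJ)/def2-TZVP and 7.0 kcal/mol at ωB97M-V/def2-TZVP.

How far do two of these figures stand from the one obtained at the level that supplied the geometries? Set against B3LYP-D3(BJ)/def2-SVP, B3LYP-D3(BJ)/6-31G(d)//B3LYP-D3(BJ)/def2-SVP moves the barrier, counted from the minimum at the reactant end of the path, by 0.1 kcal/mol, which counts as about the same, both in electronic energy in the gas phase. In the second comparison, set against B3LYP-D3(BJ)/def2-SVP, B3LYP-D3(BJ)/def2-TZVP//B3LYP-D3(BJ)/def2-SVP moves the barrier, counted from the minimum at the reactant end of the path, by 0.9 kcal/mol, which counts as about the same, both in electronic energy in the gas phase.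

Where does the step lead? On the product side boron is bound to O4, and C7 is a methylene end on C3. What remains to ask is how much energy separates the two ends of the path.

The step has a reaction energy in electronic energy between the minima at the two ends of the path at B3LYP-D3(BJ)/def2-SVP in the gas phase that comes to -18.0 kcal/mol.

The path has a reaction energy in electronic energy between the minima at the two ends of the path at ωB97M-V/def2-TZVP//B3LYP-D3(BJ)/def2-SVP in the gas phase that comes to -17.3 kcal/mol.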